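Notes to self on one ring opening with four different aryl groups.

Start with the drawing, here for the 4-(methoxycarbonyl)phenyl member: `CC[n:4]1[n:5][c:8](-c2ccc(C(=O)OC)cc2)[o:1][c:2]1=O`. The ring has five atoms: N4, N5, C8, O1 and C2. N4 carries an ethyl group, the same one in all four members. N5 carries no group. C8 carries the aryl group, O1 links C8 to C2, and C2 carries a carbonyl oxygen outside the ring.

The step as drawn: `CC[n:4]1[n:5][c:8](-c2ccc(C(=O)OC)cc2)[o:1][c:2]1=O>>CC[N-:4][N+:5]#[C:8]c1ccc(C(=O)OC)cc1.O=[C:2]=[O:1]`. Two bonds break, C8-O1 and N4-C2, and the ring comes apart into two molecules. One is carbon dioxide, built from C2, O1 and the carbonyl oxygen. The other is an open chain of N4, N5 and C8, with the ethyl group at one end and the aryl group at the other. As drawn, that chain has a negative charge on N4, a positive charge on N5 and a triple bond between N5 and C8.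

What differs between the members? Only the group on C8. The other three reactants are `CC[n:4]1[n:5][c:8](-c2ccc([N+](=O)[O-])cc2)[o:1][c:2]1=O`, `CC[n:4]1[n:5][c:8](-c2cccc(OC)c2)[o:1][c:2]1=O` and `CC[n:4]1[n:5][c:8](-c2cccc(C(F)(F)F)c2)[o:1][c:2]1=O`. Every member has a phenyl ring on C8, and the substituent stands on that phenyl ring, never on C8 itself. The members pair up by the place of that substituent. The 4-(methoxycarbonyl)phenyl and 4-nitrophenyl members have it para to the ring carbon bonded to C8. The 3-methoxyphenyl and 3-(trifluoromethyl)phenyl members have it meta to that carbon.

Open questions for this series: how high is the barrier within each pair, how wide is the spread over all four, and what else changes from member to member?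

Energies come in here, and one convention covers them: energies are given in electronic energy at ωB97M-V/def2-TZVP//B3LYP-D3(BJ)/def2-SVP in the gas phase, unless something else is named, and a barrier is counted from the minimum at the reactant end of the path. Take the para pair: the barrier in electronic energy above the minimum at the reactant end of the path at ωB97M-V/def2-TZVP//B3LYP-D3(BJ)/def2-SVP in the gas phase for the 4-(methoxycarbonyl)phenyl member, 61.3 kcal/mol, is lower than that for the 4-nitrophenyl member, 62.5 kcal/mol. Now the meta pair: the barrier in electronic energy above the minimum at the reactant end of the path at ωB97M-V/def2-TZVP//B3LYP-D3(BJ)/def2-SVP in the gas phase for the 3-methoxyphenyl member, 60.1 kcal/mol, is lower than that for the 3-(trifluoromethyl)phenyl member, 61.6 kcal/mol. The four members span a range of 2.4 kcal/mol between the lowest and the highest value of the barrier in electronic energy above the minimum at the reactant end of the path at ωB97M-V/def2-TZVP//B3LYP-D3(BJ)/def2-SVP in the gas phase in the series.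

Does the reaction energy change from member to member along with the barrier? In rising order of the reaction energy in electronic energy between the minima at the two ends of the path at ωB97M-V/def2-TZVP//B3LYP-D3(BJ)/def2-SVP in the gas phase: the 4-nitrophenyl member, 48.8 kcal/mol, and the 3-methoxyphenyl member, 48.9 kcal/mol, and the 4-(methoxycarbonyl)phenyl member, 48.9 kcal/mol, and the 3-(trifluoromethyl)phenyl member, 49.0 kcal/mol, about the same.

Bond orders are the next thing to look at. For these, the bond orders are of Wiberg's kind, in the IAO basis, at B3LYP-D3(BJ)/def2-SVP. Which of the two breaking bonds has come further at the transition state? Begin with the para pair. At the transition state of the 4-(methoxycarbonyl)phenyl member, C8-O1 is further along than N4-C2. Here C8-O1 has made 89% of its change in bond order at the transition state of the 4-(methoxycarbonyl)phenyl member, and N4-C2 has made 48% of its change in bond order. The nitro group comes next: C8-O1 is further along than N4-C2 at the transition state of the 4-nitrophenyl member. In this member C8-O1 has made 88% of its change in bond order at the transition state of the 4-nitrophenyl member, and N4-C2 has made 49% of its change in bond order. On the meta side, C8-O1 has made 90% of its change in bond order at the transition state of the 3-methoxyphenyl member, and N4-C2 has made 46% of its change in bond order. Then C8-O1 has made 89% of its change in bond order at the transition state of the 3-(trifluoromethyl)phenyl member, and N4-C2 has made 47% of its change in bond order.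

Where does the saddle point stand along the path? The transition state is late in all four members.

How evenly do the two bonds change? One number per member answers this. The para pair has a synchronicity of 0.70 at the transition state of the 4-(methoxycarbonyl)phenyl member and a synchronicity of 0.71 at the transition state of the 4-nitrophenyl member. The meta pair has a synchronicity of 0.68 at the transition state of the 3-methoxyphenyl member and a synchronicity of 0.69 at the transition state of the 3-(trifluoromethyl)phenyl member.

Last quantity: the distances themselves, read from the optimised structures. With the para substituents the calculation finds 2.47 Å for C8-O1 and 1.67 Å for N4-C2 at the transition state of the 4-(methoxycarbonyl)phenyl member, and 2.45 Å for C8-O1 and 1.68 Å for N4-C2 at the transition state of the 4-nitrophenyl member. With the meta substituents the structures have 2.48 Å for C8-O1 and 1.66 Å for N4-C2 at the transition state of the 3-methoxyphenyl member, and 2.47 Å for C8-O1 and 1.67 Å for N4-C2 at the transition state of the 3-(trifluoromethyl)phenyl member.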